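A student asks: what does swapping the trifluoromethyl group for a nitro group do to this nitrone cycloaddition?

Start with what the drawing shows: `C1CC1[N+:4](=[CH2:7])[O-:9].FC(F)(F)[C:1]1=[CH:5]CCC1>>FC(F)(F)[C@@:1]12CCC[C@@H:5]1[O:9][N:4](C1CC1)[CH2:7]2`. The nitrone `[CH2:7]=[N+:4]([O-:9])C1CC1` has a cyclopropyl group on N4, a methylene end at C7 and the oxygen O9. Its partner `FC(F)(F)[C:1]1=[CH:5]CCC1` is a cyclopentene whose double bond runs from C1 to C5. The trifluoromethyl group sits directly on C1, an atom that gains a bond, and C5 carries a hydrogen. In the other member the partner is `O=[N+]([O-])[C:1]1=[CH:5]CCC1`, with a nitro group on that same C1, and everything else stays as it was. Two bonds form in both reactions, C7-C1 and O9-C5. C1-C5 drops to a single bond, C7-N4 drops to a single bond, and a ring of five atoms closes through C1, C5, O9, N4 and C7.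

The forecaster reasoned that a nitrone would react best with an alkene that is a good acceptor. It thought the nitro group would pull density out of the double bond by conjugation and lower the acceptor orbital markedly. It expected the trifluoromethyl group to withdraw only inductively and to lower that orbital much less. The forecaster judged that a nitro group could turn flat and leave C1 open for C7, while the tetrahedral trifluoromethyl group would stand in the way of the new bond. From both arguments the forecaster concluded that the nitro member would have the clearly lower barrier, by a gap it named in advance.

The level is ωB97M-V/def2-TZVP//B3LYP-D3(BJ)/def2-SVP in the gas phase, the energies are given in electronic energy and a barrier is counted from the separated molecules, unless something else is named. The blind forecast that the nitro member would have the lower barrier holds: the barrier in electronic energy above the separated molecules at ωB97M-V/def2-TZVP//B3LYP-D3(BJ)/def2-SVP in the gas phase for the nitro member, 4.2 kcal/mol, is lower than that for the trifluoromethyl member, 8.1 kcal/mol. From member to member, the barrier in electronic energy above the separated molecules at ωB97M-V/def2-TZVP//B3LYP-D3(BJ)/def2-SVP in the gas phase of the nitro member lies 3.9 kcal/mol below that of the trifluoromethyl member. As for the size of the gap, the blind forecast of 5.0 kcal/mol for the gap by which the nitro member would lie below the other, both barriers taken in electronic energy above the separated molecules at ωB97M-V/def2-TZVP//B3LYP-D3(BJ)/def2-SVP in the gas phase, came out 1.1 kcal/mol too large, which counts as a hit. Taken at the level of the geometries, the barrier in electronic energy above the separated molecules at B3LYP-D3(BJ)/def2-SVP in the gas phase for the nitro member, -0.7 kcal/mol, is lower than that for the trifluoromethyl member, 2.5 kcal/mol.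

Now for the two transition states, taken one bond at a time. Bond orders are Wiberg bond orders in the IAO basis, at B3LYP-D3(BJ)/def2-SVP. The changed group sits on C1. The bond to ask about is C7-C1. The two members are about the same in the C7-C1 distance and the mean share of their change in bond order that the two forming bonds have made, all at the transition state. That leaves the other new bond, O9-C5, which closes at C5. O9-C5 at the transition state of the nitro member, 1.96 Å, is shorter than that bond at the transition state of the trifluoromethyl member, 2.07 Å.

How evenly do the two forming bonds change? The synchronicity at the transition state of the trifluoromethyl member, 0.99, is larger than that at the transition state of the nitro member, 0.89. Inside the trifluoromethyl member, C7-C1 and O9-C5 are about equally far along at the transition state of the trifluoromethyl member.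

Where does the step end? The reaction energy in electronic energy between the separate, relaxed molecules of the two sides at ωB97M-V/def2-TZVP//B3LYP-D3(BJ)/def2-SVP in the gas phase for the trifluoromethyl member, -39.6 kcal/mol, and that for the nitro member, -39.9 kcal/mol, are about the same.

And the O9-C5 distance at the transition state, does it go along with the barrier in this pair?

In this pair the lower barrier in electronic energy above the separated molecules at ωB97M-V/def2-TZVP//B3LYP-D3(BJ)/def2-SVP in the gas phase goes with the shorter O9-C5 distance at the transition state.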